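How high is the barrier to joining a ring carbon to the far carbon of an allyl group on the neighbouring nitrogen? The step as drawn is `c1c(ccc(c1)-c1cc(C(=O)O)[c:7]c(c1)N(C(C1CCC1)=O)C[CH:3]=[CH2:9])C1CCNCC1>>C1(c2ccc(cc2)-c2cc3N(C[CH:3][CH2:9][c:7]3c(C(=O)O)c2)C(=O)C2CCC2)CCNCC1`. As drawn, the step is a six-membered ring closure by an aryl radical onto an allyl group.

In the reactant, C7 is the ring carbon with the open valence. Its two ring neighbours carry the carboxylic acid group and the nitrogen. That nitrogen bears the allyl group, attached through a methylene, and a carbonyl group joined to a cyclobutane ring. The allyl group holds the double bond C9-C3, with C9 as its terminal methylene. Opposite C7 on the ring sits an aryl group carrying a piperidine ring.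

Which bonds change? C9-C7 is the new bond, and C9-C3 drops to a single bond. The product holds a new six-membered ring, and that ring contains the nitrogen. The open valence of the product sits on C3.

How close are C9 and C7 at the transition state, and what has become of C9-C3 there? The reactant has C9-C3 measuring 1.32 Å at the path's start. The transition state has C9-C7 at 2.35 Å at the saddle and a C9-C3 distance of 1.34 Å at the saddle point. The product has a C9-C7 distance of 1.51 Å at the product end of the path and a C9-C3 distance of 1.49 Å at the path's end.

Now the energies. For these, gas-phase free energy (298 K and 1 atm, low modes after Grimme) is meant, counted from the minimum at the start of the path. Both energies and geometries were produced by a neural network potential named OrbMol v2. The computation gives a barrier of 3.6 kcal/mol for this ring closure. And where does the step end? The two sides are separated by a -36.0 kcal/mol reaction energy between the path's two minima. One starting conformer lies behind the barrier. The potential approximates ωB97M-V in def2-TZVPD.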